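Fluorine, an acetyl group and a trifluoromethyl group each sit directly on a reacting carbon in `F/[CH:5]=[CH:8]/[CH:1]=[CH2:6].CC(=O)/[CH:2]=[CH:9]/C(F)(F)F>>CC(=O)[C@H:2]1[CH2:6][CH:1]=[CH:8][C@H:5](F)[C@@H:9]1C(F)(F)F`. As drawn, from left to right, this step is a Diels-Alder reaction. The diene `[CH2:6]=[CH:1]/[CH:8]=[CH:5]/F` is a chain of four carbons, with the double bonds C5-C8 and C1-C6 joined through the single bond C1-C8. Fluorine stands on the terminal carbon C5, and the other terminus, C6, is an unsubstituted methylene end. The dienophile `CC(=O)/[CH:2]=[CH:9]/C(F)(F)F` has its reacting double bond between C2 and C9, with the acetyl group on C2 and the trifluoromethyl group on C9. Two bonds form: C6-C2 joins the methylene end to the acetyl-bearing carbon, and C5-C9 joins the fluorine-bearing carbon to the one with the trifluoromethyl group. C2-C9, C6-C1 and C8-C5 each drop to a single bond, and C1-C8 rises to a double bond. At the saddle point the reacting atoms form a ring of six atoms; the arrangement is exo, with acetyl as the reference group, and s-cis at the carbonyl group on C2. The product `CC(=O)[C@H:2]1[CH2:6][CH:1]=[CH:8][C@H:5](F)[C@@H:9]1C(F)(F)F` has a new six-membered carbon ring, in which C5, C9 and C2 stand in a row and bear fluorine, the trifluoromethyl group and the acetyl group. One level throughout, B3LYP-D3(BJ)/def2-SVP, geometries and harmonic frequencies included; 298.15 K, ideal gases at 1 atm each; in this class two molecules meet at the saddle point; each barrier is taken from the separated molecules. Zero-point energy, thermal enthalpy and entropy all change on the way up; the first two changes, and minus the temperature times the third, make the electronic barrier a free energy of activation. This step's barrier goes from 7.4 kcal/mol in electronic energy to 23.4 kcal/mol in free energy: by +16.0 kcal/mol. The entropy term alone comes to +15.1 kcal/mol: at the saddle point two molecules move as one unit, and free motion has turned into vibration. Over 3,917 counted steps of the class: a median correction of +15.0 kcal/mol, +14.2 kcal/mol to +15.8 kcal/mol for four in five; this step's correction lies over that range. An estimate for a further step of the class: its electronic barrier and 15.0 kcal/mol on top, give or take 0.8 kcal/mol; at least four counted steps in five bear that out. Checked on this step itself: 22.4 kcal/mol from the rule, 23.4 kcal/mol from the calculation, a distance of 1.0 kcal/mol, outside the margin. On the same geometries the more reliable ωB97M-V/def2-TZVP gives this step an electronic barrier of 14.7 kcal/mol.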